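How high is the barrier of this one step? I write the reaction down as drawn: `[C@H]1(O[C@H]2O[C@H]3O[C@]([C@H]2CC1(C)C)(C)[C@H]1[C@]2([C@@H]([C@@H](CC1)[C@:8]([CH2:1]2)(C)[O:4][C:9](=[O:5])C)O)C3)OC>>O([C@@H]1O[C@H]2O[C@@H]3C[C@]45[C@H](O)[C@H]([C:8](C)=[CH:1]4)CC[C@H]5[C@]([C@H]2CC1(C)C)(O3)C)C.[O:4]=[C:9]([OH:5])C`. This is a loss of acetic acid from an acetate.

I read the bonds off the drawing. Two bonds break: C8-O4 and C1-H1. One bond forms: O5-H1. C1-C8 becomes double. O4-C9 becomes a double bond. C9-O5 drops to a single bond.

Now the neighbours of the reacting atoms. C8 carries a methyl group and the acetate oxygen O4. C8 is bonded to C1 in a ring. C1 is a methylene carbon, and H1 is one of its two hydrogens. O5 is the carbonyl oxygen of the acetate, and C9 carries that group's methyl. H1 is bonded to C1 in the reactant and to O5 in the product. O4 and O5 belong to one acetate, so a single group takes part at both C8 and C1.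

Three questions are open. How long is C8-O4 at the saddle? How long is C1-H1 there? Where does H1 stand between C1 and O5?

I note the two breaking bonds in the reactant: C8-O4 at 1.46 Å at the reactant end and C1-H1 at 1.09 Å at the reactant end. The saddle point shows lengths of 1.31 Å for O5-H1 and 2.05 Å for C8-O4 and 1.31 Å for C1-H1. For the forming bond I note O5-H1 measuring 0.99 Å at the path's end.

How far has each bond changed? Here bond orders are of Wiberg's kind, taken from GFN2-xTB. For the two breaking bonds I read a C8-O4 bond order of 0.29 at the saddle point and a C1-H1 bond order of 0.47. The forming bond shows an O5-H1 bond order of 0.35. Inside the acetate I find an O4-C9 bond order of 1.49 and a C9-O5 bond order of 1.40. The ring bond between the two reacting carbons has a C1-C8 bond order of 1.33.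

Now the height of the step: the measure is gas-phase electronic energy, from the minimum on the reactant side. Energies and structures stem from OrbMol v2 (a neural network potential). The potential imitates ωB97M-V with def2-TZVPD. Each electronic energy holds a correction from a small network taught on related steps at the potential's target DFT level. The calculation puts this step at a 41.0 kcal/mol barrier. The barrier is that of one starting conformer.

Where does the step stand once the acetic acid has formed? I note an energy of reaction of 5.2 kcal/mol, from start to end of the path, where the products stay together as one complex. Zero-point energy is left out of the electronic energies, and a hydrogen moves in this step. The drawing leaves out a hydrogen bond from the former H1 to a hydroxyl oxygen, present at the end.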